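`N[C:5](=[CH2:1])/[C:4](O)=[CH:6]\O`

I start with the ring in which the bonds change. At the saddle point the reacting atoms form a ring of four atoms: C1, C5, C4 and C6. I trace them in the open chain `N[C:5](=[CH2:1])/[C:4](O)=[CH:6]\O`. C1 is the methylene end. It is double-bonded to C5, and C5 carries the amino group. C5 is joined to C4, which carries a hydroxyl group. C4 is double-bonded to C6, and C6 carries the other hydroxyl group and one hydrogen. That is a chain of four carbons with a double bond at each end.

Now the product, `N[C:5]1=[C:4](O)[C@@H:6](O)[CH2:1]1`. C6 and C1 are the two chain ends. C6-C1 forms, so a carbon ring closes. C5-C1 drops to a single bond. C4-C6 drops to a single bond. C4-C5 rises to a double bond. I count them: four bonds change, one of them new. C6 ends up with four different neighbours and becomes a stereocentre. The amino group and both hydroxyl groups stay where they were.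

The structures of the saddle point and of the minima on both sides were optimised at B3LYP-D3(BJ)/def2-SVP. The other levels are single points on those structures. What do I want to know? How high is the climb from the open chain to the saddle point? How does that number move when the level changes? What does closing the ring cost or give back between the two minima?

An energy needs a convention before it means anything, and here what follows is electronic energy at B3LYP-D3(BJ)/def2-SVP in the gas phase wherever nothing else is named, with each barrier counted from the minimum at the reactant end of the path.

The barriers come next. I take the geometry's own level, then its partner with the same basis set, then the two levels with the other basis set: keeping the structures of the saddle point and of the minima on both sides as B3LYP-D3(BJ)/def2-SVP gave them, the barrier in electronic energy above the minimum at the reactant end of the path in the gas phase is 46.6 kcal/mol at B3LYP-D3(BJ)/def2-SVP, 46.5 kcal/mol at B3LYP/def2-SVP, 48.0 kcal/mol at M06-2X/def2-TZVP and 46.5 kcal/mol at ωB97M-V/def2-TZVP.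

Now the two ends of the path. For the geometry's own level the calculation gives a reaction energy in electronic energy between the minima at the two ends of the path at B3LYP-D3(BJ)/def2-SVP in the gas phase that comes to 9.8 kcal/mol. Next I find a reaction energy in electronic energy between the minima at the two ends of the path at B3LYP/def2-SVP//B3LYP-D3(BJ)/def2-SVP in the gas phase that comes to 8.9 kcal/mol. Then the calculation gives a reaction energy in electronic energy between the minima at the two ends of the path at M06-2X/def2-TZVP//B3LYP-D3(BJ)/def2-SVP in the gas phase that comes to 6.0 kcal/mol. The fourth level gives a reaction energy in electronic energy between the minima at the two ends of the path at ωB97M-V/def2-TZVP//B3LYP-D3(BJ)/def2-SVP in the gas phase that comes to 4.8 kcal/mol.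

Only the shifts of the barrier remain, in the same order of levels. Set against B3LYP-D3(BJ)/def2-SVP, B3LYP/def2-SVP//B3LYP-D3(BJ)/def2-SVP moves the barrier, counted from the minimum at the reactant end of the path, by 0.1 kcal/mol, which counts as about the same, both in electronic energy in the gas phase. Set against B3LYP-D3(BJ)/def2-SVP, M06-2X/def2-TZVP//B3LYP-D3(BJ)/def2-SVP raises the barrier, counted from the minimum at the reactant end of the path, by 1.4 kcal/mol, both in electronic energy in the gas phase. Set against B3LYP-D3(BJ)/def2-SVP, ωB97M-V/def2-TZVP//B3LYP-D3(BJ)/def2-SVP moves the barrier, counted from the minimum at the reactant end of the path, by 0.1 kcal/mol, which counts as about the same, both in electronic energy in the gas phase.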